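What does it take for this azide and this alkene to become a single ring, and do the two new bonds arise in one movement? The step as drawn is `Fc1cccc([N:9]=[N+:4]=[N-:6])c1.CO[CH:5]=[CH2:2]>>CO[C@H:5]1[N:6]=[N:4][N:9](c2cccc(F)c2)[CH2:2]1`. As drawn, from left to right, this step is a 1,3-dipolar cycloaddition of an azide to an alkene. Partner A is `[N-:6]=[N+:4]=[N:9]c1cccc(F)c1`, which bears N4, N6 and N9, and partner B is `[CH2:2]=[CH:5]OC`, which bears C2 and C5.

Start with the labels. N9 is the azide nitrogen that carries the fluorophenyl ring, N4 is the central nitrogen, and N6 is the terminal one. In the alkene, C5 carries the methoxy group and C2 is the methylene end. Two bonds form, N9-C2 and N6-C5. The product is a ring of five atoms. The double bond C2-C5 drops to a single bond, and N9-N4 drops to a single bond as well. The formal charges drawn on N4 and N6 vanish in the product. No atom leaves either molecule, and every atom of both partners ends up in the one product. Several questions are open. What do the new bonds look like at the saddle point? Do they develop as a pair or one at a time? Which partner gives up electrons? What does the passage cost?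

The optimised saddle point, which has a single imaginary frequency of 385i cm-1, shows 2.12 Å for N9-C2 and 2.16 Å for N6-C5 at the transition state. The ring at the far end of the path has an N9-C2 distance of 1.46 Å at the product end of the path and an N6-C5 distance of 1.49 Å. For the bonding itself, charges are IAO charges and bond orders are Wiberg bond orders in the IAO basis, at B3LYP-D3(BJ)/def2-SVP. Along the path N6-C5 and N9-C2 change together, and along the path the bonds change in one stage. How much of the change has happened at the saddle point? On average the two forming bonds stand at 35% of their change in bond order at the transition state, and the saddle point is early. The bonds inherited from the reactants appear there with a bond order of 1.38 for N9-N4 at the transition state, a bond order of 1.48 for C2-C5 and a bond order of 2.06 for N6-N4.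

Which way does charge move between the two molecules? In the calculation, partner B has given up 0.14 e of charge at the transition state, and partner A has taken up 0.14 e of charge at the transition state. The frontier orbitals can be set beside this: the gap from the HOMO of partner A to the LUMO of partner B at B3LYP-D3(BJ)/def2-SVP, 7.3 eV, is larger than the gap from the HOMO of partner B to the LUMO of partner A at B3LYP-D3(BJ)/def2-SVP, 4.8 eV.

How high, then, is the saddle point? Unless something else is named, barriers are counted from the separated molecules and given in electronic energy, in the gas phase, at ωB97X-D/def2-SVP//B3LYP-D3(BJ)/def2-SVP. The calculation finds a 22.2 kcal/mol barrier in electronic energy above the separated molecules at ωB97X-D/def2-SVP//B3LYP-D3(BJ)/def2-SVP in the gas phase. What does it cost to bend each partner into its shape at the saddle point? The electronic distortion energy of partner B at B3LYP-D3(BJ)/def2-SVP in the gas phase, 9.5 kcal/mol, is smaller than that of partner A, 23.9 kcal/mol. Set against these costs stands an electronic interaction energy of -16.2 kcal/mol between the two distorted partners at the transition state at B3LYP-D3(BJ)/def2-SVP in the gas phase. Where does the step end once the ring has closed? It ends with a reaction energy that comes to -32.8 kcal/mol in electronic energy between the separate, relaxed molecules of the two sides at ωB97X-D/def2-SVP//B3LYP-D3(BJ)/def2-SVP in the gas phase.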